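`N#CC[S@@:7](=O)[O:5][CH2:1][C:3](Cl)=[CH2:8]`

The ring of five reacting atoms runs S7, O5, C1, C3 and C8 in `N#CC[S@@:7](=O)[O:5][CH2:1][C:3](Cl)=[CH2:8]>>N#CC[S:7](=O)([CH2:8][C:3](Cl)=[CH2:1])=[O:5]`. S7 starts out bonded to O5, and O5 to C1; in the product S7 is bonded to C8, the other end of the three-carbon chain. Chlorine stays on C3, and the methylene group bearing the cyano group stays on S7. C8-S7 forms and C1-O5 breaks. C3-C1 rises to a double bond, C8-C3 drops to a single bond, and O5-S7 rises to a double bond. The step drawn here, read from left to right, is a [2,3] rearrangement of an allyl sulfinate to an allyl sulfone.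

What has to be known before anyone quotes a barrier for this step? How high is the saddle point, and in which kind of energy? Does the figure survive a change of level? A sceptic asks first for the terms: unless the sentence names something else, read every energy as electronic energy at ωB97M-V/def2-TZVP on geometries from B3LYP-D3(BJ)/def2-SVP in the gas phase and every barrier as measured from the reactant at its lowest located minimum. On those terms the saddle point carries a barrier of 38.3 kcal/mol above the reactant at its lowest located minimum, in electronic energy at ωB97M-V/def2-TZVP//B3LYP-D3(BJ)/def2-SVP in the gas phase.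

That figure belongs to a motionless molecule, so what do the vibrations do to it? Zero-point energy comes next, and the step shows a barrier of 37.0 kcal/mol above the reactant at its lowest located minimum, in electronic energy with zero-point energy at ωB97M-V/def2-TZVP//B3LYP-D3(BJ)/def2-SVP in the gas phase. Enthalpy brings a barrier of 36.7 kcal/mol above the reactant at its lowest located minimum, in enthalpy at ωB97M-V/def2-TZVP//B3LYP-D3(BJ)/def2-SVP in the gas phase.

The free energy of activation is the free energy of the saddle point minus that of the reactant, the quantity that enters the rate constant. For this rearrangement the calculation finds a barrier of 37.6 kcal/mol above the reactant at its lowest located minimum, in free energy (harmonic, 1 atm) at ωB97M-V/def2-TZVP//B3LYP-D3(BJ)/def2-SVP in the gas phase. How much hangs on the treatment of the low modes? Their treatment brings a barrier of 37.4 kcal/mol above the reactant at its lowest located minimum, in free energy (low modes after Grimme, 1 atm) at ωB97M-V/def2-TZVP//B3LYP-D3(BJ)/def2-SVP in the gas phase. And what of the standard state? The harmonic treatment now comes to a barrier of 37.6 kcal/mol above the reactant at its lowest located minimum, in free energy (harmonic, 1 M) at ωB97M-V/def2-TZVP//B3LYP-D3(BJ)/def2-SVP in the gas phase. The low-mode treatment comes to a barrier of 37.4 kcal/mol above the reactant at its lowest located minimum, in free energy (low modes after Grimme, 1 M) at ωB97M-V/def2-TZVP//B3LYP-D3(BJ)/def2-SVP in the gas phase.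

One question remains open: what happens to the bare electronic figure when the structures stay put and only the level changes? With the saddle point and the minima on both sides kept as optimised at B3LYP-D3(BJ)/def2-SVP, the barrier in electronic energy above the reactant at its lowest located minimum in the gas phase comes to 37.9 kcal/mol at B3LYP-D3(BJ)/def2-SVP, 36.4 kcal/mol at B3LYP/6-31G(d), 35.2 kcal/mol at B3LYP-D3(BJ)/6-31G(d), 40.1 kcal/mol at PBE0-D3(BJ)/def2-SVP and 38.3 kcal/mol at ωB97M-V/def2-TZVP. Measured against the geometry's own level, in electronic energy in the gas phase, the change from B3LYP-D3(BJ)/def2-SVP to B3LYP/6-31G(d)//B3LYP-D3(BJ)/def2-SVP lowers the barrier, counted from the reactant at its lowest located minimum, by 1.5 kcal/mol. Next, in electronic energy in the gas phase, the change from B3LYP-D3(BJ)/def2-SVP to B3LYP-D3(BJ)/6-31G(d)//B3LYP-D3(BJ)/def2-SVP lowers the barrier, counted from the reactant at its lowest located minimum, by 2.7 kcal/mol. Last, in electronic energy in the gas phase, the change from B3LYP-D3(BJ)/def2-SVP to PBE0-D3(BJ)/def2-SVP//B3LYP-D3(BJ)/def2-SVP raises the barrier, counted from the reactant at its lowest located minimum, by 2.2 kcal/mol.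

Where does the step lead?
The path has a 5.3 kcal/mol reaction energy between the minima at the two ends of the path, in electronic energy at B3LYP-D3(BJ)/def2-SVP in the gas phase. The same path has a -9.0 kcal/mol reaction energy between the minima at the two ends of the path, in electronic energy at ωB97M-V/def2-TZVP//B3LYP-D3(BJ)/def2-SVP in the gas phase.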